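`CC(C)C[C:3]([N:1](C)[CH2:7][CH:4]=[CH2:2])=[CH2:9]>>CC(C)C/[C:3](=[N:1]\C)[CH2:9][CH2:2][CH:4]=[CH2:7]`

`C[N:1]([CH2:7][CH:4]=[CH2:2])[C:3](c1ccccn1)=[CH2:9]>>C/[N:1]=[C:3](\c1ccccn1)[CH2:9][CH2:2][CH:4]=[CH2:7]`

The pair shown is made of two reactions of a single class: from left to right as drawn, a Claisen-type [3,3]-sigmatropic rearrangement of an allyl vinyl or allyl aryl ether, sulfide or amine each time.

The single change between the two structures is the group on C3: an isobutyl group in the isobutyl member, a 2-pyridyl ring in the 2-pyridyl member. Left-hand side of each reaction: a tertiary amine. N1 carries a methyl group, an allyl chain and the vinyl carbon C3. In the allyl chain, C7 is the methylene carbon on N1, C4 the middle carbon and C2 the terminal methylene; C9 is the methylene end of the vinyl unit. Right-hand side of each: an imine, with the methyl group on N1. C3 now carries a chain of C9, C2, C4 and C7 in that order, C7 being its terminal methylene.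

Bond bookkeeping, for both members alike: the C9-C2 bond forms and N1-C7 breaks. C3-N1 rises to a double bond, and so does C7-C4. C9-C3 drops to a single bond, and so does C4-C2.

Where the changed group sits: directly on C3 on both sides, and C3 is an atom whose bonds change. The isobutyl group is joined to C3 through its methylene carbon, the 2-pyridyl ring through the ring carbon next to the ring nitrogen.

Which member has the lower, that is the more negative, reaction energy is said only for differences above 1.0 kcal/mol; the reaction energies compared are electronic ones, for the gas phase; reactants and products keep the structures optimised at B3LYP-D3(BJ)/def2-SVP, at whichever level their energy is computed; right-hand side less left-hand side, taken between the reactant and the product, each at its lowest located minimum: that is either member's reaction energy. The isobutyl member's reaction energy at B3LYP/def2-SVP amounts to -8.1 kcal/mol, the 2-pyridyl member's to -4.8 kcal/mol; the difference comes to 3.3 kcal/mol, and the lower value belongs to the isobutyl member. At B3LYP-D3(BJ)/def2-SVP the isobutyl member shows a reaction energy of -6.2 kcal/mol, the 2-pyridyl member one of -5.2 kcal/mol; neither is named as the lower, since 1.0 kcal/mol is too close to call. The 2-pyridyl member's reaction energy less the isobutyl member's equals the energy of an exchange on paper, in which the 2-pyridyl member's reaction runs forwards and the isobutyl member's backwards. The isobutyl member's reaction energy shifts by +1.9 kcal/mol between B3LYP/def2-SVP and B3LYP-D3(BJ)/def2-SVP; the 2-pyridyl member's shifts by -0.4 kcal/mol; with its sign, the difference is +3.3 kcal/mol before and +1.0 kcal/mol after the change, 2.3 kcal/mol apart. The count for this class covers 1,479 pairs built from 1,517 reactions: by size, reaction energies shift by 1.5 kcal/mol in the median and differences change by 0.7 kcal/mol; eight in ten differences change by no more than 1.5 kcal/mol; ranking is possible at B3LYP/def2-SVP for 1,088 pairs: at B3LYP-D3(BJ)/def2-SVP the ranking comes out the same in 931, opposite in 5, too close to call in 152; that count includes this pair. In the case of one more pair from this class, the difference at B3LYP/def2-SVP serves as the estimate at B3LYP-D3(BJ)/def2-SVP, to within 1.5 kcal/mol eight times out of ten; the lower member stays the lower in 931 of 1,088 pairs that can be ranked; one reaction energy alone shifts by 1.5 kcal/mol in the median, at least double the 0.7 kcal/mol of a difference; agreement between the two settings is counted; the accuracy of either level is a separate matter. This pair's own difference changes by 2.3 kcal/mol between the two settings, outside the rule's 1.5 kcal/mol; and a ranking is possible at B3LYP/def2-SVP (the isobutyl member lower) but not at B3LYP-D3(BJ)/def2-SVP.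

How often such an estimate holds was counted on some computed cases of the class; for further cases it may hold less often.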